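`CO[B:8](OC)[CH2:9][C:4]#[C:6]CC#N.FC[CH:2]=[O:7]`

What is the barrier of this step, given that one saddle point can be quoted as several correct numbers?

The bonds change in a ring of six atoms: B8, C9, C4, C6, C2 and O7, in the reaction `CO[B:8](OC)[CH2:9][C:4]#[C:6]CC#N.FC[CH:2]=[O:7]>>CO[B:8](OC)[O:7][C@H:2](CF)[C:6](CC#N)=[C:4]=[CH2:9]`. Boron in the first reactant carries two methoxy groups and the methylene carbon C9, which leads to the triple bond between C4 and C6. C6 bears the cyanomethyl group. The second reactant is an aldehyde whose carbonyl carbon C2 bears the fluoromethyl group. The step drawn here, read from left to right, is a propargylboration of an aldehyde, in which the far end of the triple bond takes the carbonyl carbon over a ring of six. C6-C2 is a new carbon-carbon bond and B8-O7 a new boron-oxygen bond, while C9-B8 breaks. C4-C9 rises to a double bond, C4-C6 drops from a triple to a double bond and O7-C2 drops to a single bond.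

How high is the saddle point of this step? Which kind of energy is quoted, and where does the count begin?

To answer, a convention is needed: unless something else is named, an energy here is an electronic energy at ωB97M-V/def2-TZVP on geometries from B3LYP-D3(BJ)/def2-SVP in the gas phase and a barrier is counted from the separated molecules. On this convention the step has a barrier that comes to 7.0 kcal/mol above the separated molecules, in electronic energy at ωB97M-V/def2-TZVP//B3LYP-D3(BJ)/def2-SVP in the gas phase. The first change of kind brings in the zero-point energy, and the step then has a barrier that comes to 8.7 kcal/mol above the separated molecules, in electronic energy with zero-point energy at ωB97M-V/def2-TZVP//B3LYP-D3(BJ)/def2-SVP in the gas phase. Enthalpy comes next, with a barrier that comes to 7.4 kcal/mol above the separated molecules, in enthalpy at ωB97M-V/def2-TZVP//B3LYP-D3(BJ)/def2-SVP in the gas phase.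

The free energy of activation is the difference in Gibbs free energy between the saddle point and the chosen starting state, at a given temperature and standard state. For this step the calculation arrives at a barrier that comes to 24.2 kcal/mol above the separated molecules, in free energy (harmonic, 1 atm) at ωB97M-V/def2-TZVP//B3LYP-D3(BJ)/def2-SVP in the gas phase. A separate treatment of the low modes yields a barrier that comes to 23.5 kcal/mol above the separated molecules, in free energy (low modes after Grimme, 1 atm) at ωB97M-V/def2-TZVP//B3LYP-D3(BJ)/def2-SVP in the gas phase. The standard state is the remaining choice. With that choice alone the step has a barrier that comes to 22.3 kcal/mol above the separated molecules, in free energy (harmonic, 1 M) at ωB97M-V/def2-TZVP//B3LYP-D3(BJ)/def2-SVP in the gas phase. With both choices made it has a barrier that comes to 21.7 kcal/mol above the separated molecules, in free energy (low modes after Grimme, 1 M) at ωB97M-V/def2-TZVP//B3LYP-D3(BJ)/def2-SVP in the gas phase.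

From where is the barrier counted? The two molecules can be taken apart at infinite distance, or as the complex that they form, and that complex is a second zero. Counted from the complex, the step has a barrier that comes to 15.6 kcal/mol above the complex of the two partners, in electronic energy at ωB97M-V/def2-TZVP//B3LYP-D3(BJ)/def2-SVP in the gas phase. The same zero in free energy gives a barrier that comes to 18.7 kcal/mol above the complex of the two partners, in free energy (harmonic, 1 atm) at ωB97M-V/def2-TZVP//B3LYP-D3(BJ)/def2-SVP in the gas phase. How far apart do the two zeros lie? Counted from the complex of the two partners the barrier in electronic energy at B3LYP-D3(BJ)/def2-SVP in the gas phase is 12.6 kcal/mol higher than counted from the separated molecules. Keep basis-set superposition in mind: with a double-zeta basis, partners that sit close use each other's basis functions, so the complex and the saddle point both come out a few kcal/mol too low relative to the separated molecules.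

Where does the step lead? The path has a reaction energy that comes to -37.7 kcal/mol between the minima at the two ends of the path, in electronic energy at B3LYP-D3(BJ)/def2-SVP in the gas phase. The step ends with a reaction energy that comes to -36.3 kcal/mol between the minima at the two ends of the path, in electronic energy at ωB97M-V/def2-TZVP//B3LYP-D3(BJ)/def2-SVP in the gas phase.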